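Shown `CC[C:7]#[N+:9][O-:1].CC(=O)[C:2]#[CH:4]>>CC[c:7]1[n:9][o:1][c:2](C(C)=O)[cH:4]1`, the forecaster thought the acetyl group would give the alkyne some activation. As drawn, from left to right, this step is a 1,3-dipolar cycloaddition of a nitrile oxide to an alkyne. Partner A is `CC[C:7]#[N+:9][O-:1]`, which bears O1, C7 and N9, and partner B is `[CH:4]#[C:2]C(C)=O`, which bears C2 and C4. In partner A, N9 stands between C7 and O1, and C7 bears the ethyl group. In partner B, C2 bears the acetyl group and C4 bears a hydrogen. Two bonds must form, C7-C4 and O1-C2, and they close a ring of five atoms: C7, N9, O1, C2 and C4.

The forecaster thought one ketone would activate less strongly than two flanking acceptor groups. The forecaster assumed that the ethyl group would change the barrier by next to nothing. The forecaster reasoned that the closure should be strongly exothermic, so that the transition state should come early. Both forming bonds should then still be long at that point. The forecaster expected C7-C4 to be the shorter of the two. It mistook the carbon end of the nitrile oxide for the more nucleophilic end, which is in fact the oxygen, and reasoned that C4 should be the more accessible and more electrophilic site. O1-C2 would then stay the longer contact.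

A careful reader takes none of this on trust and asks for one item at a time, geometry before energy. How long is the carbon-carbon contact at the transition state? The optimised structure has C7-C4 measuring 2.15 Å at the transition state. The forecast of 2.18 Å for C7-C4 came out 0.03 Å too long, which counts as a hit. And the contact from oxygen to the internal alkyne carbon? In the same structure the calculation has O1-C2 measuring 2.48 Å. The forecast of 2.38 Å for O1-C2 came out 0.10 Å too short, which counts as a hit.

A length needs a yardstick. What do these two bonds measure once they are made? The path closes with C7-C4 measuring 1.43 Å at the product end of the path and O1-C2 measuring 1.35 Å.

Distance is one measure of a bond, and bond order is another. The bond orders are of Wiberg's kind, in the IAO basis and the charges are IAO charges, at B3LYP-D3(BJ)/def2-SVP. The forming bonds stand at a bond order of 0.29 for C7-C4 at the transition state and a bond order of 0.15 for O1-C2. How much of the journey does that amount to? C7-C4 has covered 23% of the way to its product bond order, and O1-C2 has covered 13% of the way to its product bond order. Across the pair, the two forming bonds have made 18% of their change in bond order on average. The blind forecast that the transition state would be early holds: this is an early transition state.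

Is there an intermediate to reckon with on the way to the ring? The path has a single stage.

The bonds that the partners bring along deserve the same scrutiny. At this point of the path the calculation has a bond order of 1.43 for N9-O1 at the transition state, a bond order of 2.12 for C7-N9 and a bond order of 2.58 for C4-C2.

Which way has charge moved by then? Partner A has given up 0.06 e of charge at the transition state, and partner B has taken up 0.06 e of charge at the transition state. Which pair of frontier orbitals of the separate partners stands closest? The gap from the HOMO of partner A to the LUMO of partner B at B3LYP-D3(BJ)/def2-SVP, 5.0 eV, is smaller than the gap from the HOMO of partner B to the LUMO of partner A at B3LYP-D3(BJ)/def2-SVP, 8.0 eV.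

That leaves the energies, and a convention has to come before them. Unless something else is named, an energy here is an electronic energy at ωB97M-V/def2-TZVP on geometries from B3LYP-D3(BJ)/def2-SVP in the gas phase and a barrier is counted from the separated molecules. What does it cost to bend each partner into shape? The electronic distortion energy of partner B at B3LYP-D3(BJ)/def2-SVP in the gas phase, 5.1 kcal/mol, is smaller than that of partner A, 14.1 kcal/mol. What do the bent partners get back from each other? The calculation has an electronic interaction energy of -12.6 kcal/mol between the two distorted partners at the transition state at B3LYP-D3(BJ)/def2-SVP in the gas phase.

What is the balance of the whole step? Here the calculation has a reaction energy that comes to -87.3 kcal/mol in electronic energy between the separate, relaxed molecules of the two sides at ωB97M-V/def2-TZVP//B3LYP-D3(BJ)/def2-SVP in the gas phase.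

Finally, how high is the barrier? One answer is a barrier of 6.5 kcal/mol in electronic energy above the separated molecules at B3LYP-D3(BJ)/def2-SVP in the gas phase. The other answer is a barrier of 11.5 kcal/mol in electronic energy above the separated molecules at ωB97M-V/def2-TZVP//B3LYP-D3(BJ)/def2-SVP in the gas phase. The blind forecast of 12.5 kcal/mol for the barrier in electronic energy above the separated molecules at ωB97M-V/def2-TZVP//B3LYP-D3(BJ)/def2-SVP in the gas phase came out 1.0 kcal/mol too high, which counts as a hit.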